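In the reaction `[H]/N=C(\C)[C:5](=C)/[C:9](=[CH:8]\C)[NH2:3]>>[H]/N=C(\C)[C:5](=C)[CH:8](C)[C-:9]=[NH2+:3]`, the bond C5-C8 has to be made and the bond C9-C5 has to be broken. The bonds that change in this step: a carbon-carbon bond forms, a carbon-carbon bond breaks, a carbon-nitrogen single bond becomes a double bond and a carbon-carbon double bond becomes a single bond; the members of its class, steps that start from one molecule, drawn from a public data set and recomputed here, share this pattern. Of a structure only the changing bonds, and which of them have an atom in common, decide on membership; 10 non-hydrogen atoms is the largest member's size. The reactant is an open-chain molecule with a backbone of six carbon atoms. C5 carries a terminal methylene group through a double bond. On one side it is joined to an imine carbon, which bears a methyl group and a nitrogen with one hydrogen, and on the other side to C9. C9 carries the amino nitrogen N3, with its two hydrogens, and a double bond to C8; C8 bears one hydrogen and a methyl group. The bond C5-C8 joins two atoms that are both neighbours of C9, and C5 exchanges C9 for C8 as its partner. C9-N3 rises to a double bond, and C9-C8 drops to a single bond. In the product, C8 is a saturated carbon bearing hydrogen, a methyl group, C5 and C9. C9 has two neighbours, C8 and N3, bears no hydrogen and carries a formal negative charge, while N3 carries a formal positive charge. At the saddle point, three of the four labelled atoms, C5, C8 and C9, form a ring, and N3 lies outside it. Measured from the minimum at the reactant end of the path, the two barriers share one level, B3LYP-D3(BJ)/def2-SVP, which also gave geometries and harmonic frequencies; the gas counts as ideal, 1 atm, 298.15 K; in this class one molecule passes through the saddle point. From electronic to Gibbs free energy a barrier adds three changes: zero-point energy, thermal enthalpy, and entropy times minus the temperature. The electronic barrier of this step, 64.9 kcal/mol, becomes 63.5 kcal/mol in free energy: the correction amounts to -1.4 kcal/mol. The class is counted over 110 steps: their median correction is -1.6 kcal/mol, and four in five of them fall between -2.5 kcal/mol and -0.8 kcal/mol; the step told here lies inside that range. On a further step of the class take 1.6 kcal/mol off the electronic barrier and keep a margin of 0.9 kcal/mol: that held in at least four of five counted steps. What the median correction gives here, 63.3 kcal/mol, misses the computed 63.5 kcal/mol by 0.2 kcal/mol: inside the margin.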